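`[cH:2]1[cH:10][n:5][n:9][cH:4][n:3]1.C[C:1](C=O)=[CH2:7]>>C[C@@:1]1(C=O)[C@H:10]2[CH:2]=[N:3][C@H:4]([N:9]=[N:5]2)[CH2:7]1`

`[cH:2]1[cH:10][n:5][n:9][cH:4][n:3]1.C[C:1](CO)=[CH2:7]>>C[C@@:1]1(CO)[C@H:10]2[CH:2]=[N:3][C@H:4]([N:9]=[N:5]2)[CH2:7]1`

One class holds both reactions shown: taken from left to right as drawn, either one is a Diels-Alder reaction of an azine with an alkene or allene.

The single change between the two structures stands on C1: the formyl member has a formyl group on that carbon, the hydroxymethyl member a hydroxymethyl group. On the left-hand side of each reaction stand two molecules: the six-membered azine ring, made up of C2, C10, N5, N9, C4 and N3, and an alkene whose double bond joins C1 to the methylene carbon C7. On the right-hand side stands one molecule, a bridged bicycle in which C1 and C7 span C10 and C4 of the former azine ring. In both members, C10-C1 and C4-C7 are new bonds. C1-C7 drops to a single bond. N5-N9 rises to a double bond, as does C2-N3. C10-N5, N9-C4, C2-C10 and C4-N3 each drop to a single bond. On the left-hand side the changed group sits on C1, an alkene carbon and one end of C1-C7. On the right-hand side it sits on the same atom, now a ring carbon bonded to C10 and C7: in each case on an atom whose bonds change.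

Two reaction energies within 1.0 kcal/mol of each other are too close to call; otherwise the more negative one is named as the lower; the same structures, those optimised at B3LYP-D3(BJ)/def2-SVP, are used at both levels; the reaction energies compared are electronic ones, for the gas phase; either member's reaction energy is a difference between the separate, relaxed molecules of the two sides: right-hand side less left-hand side.

Taken at M06-2X/def2-TZVP, the reaction energy is -11.1 kcal/mol in the formyl member's case and -16.5 kcal/mol in the hydroxymethyl member's, so that the hydroxymethyl member lies 5.4 kcal/mol lower.

The formyl member has a reaction energy of -14.0 kcal/mol at ωB97M-V/def2-TZVP, the hydroxymethyl member one of -19.4 kcal/mol; the difference comes to 5.4 kcal/mol, and the lower value belongs to the hydroxymethyl member.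

Run the hydroxymethyl member's reaction forwards and the formyl member's backwards, on paper: the energy of that exchange is the hydroxymethyl member's reaction energy less the formyl member's.

Between M06-2X/def2-TZVP and ωB97M-V/def2-TZVP the shifts in reaction energy are -2.9 kcal/mol for the formyl member, -2.9 kcal/mol for the hydroxymethyl member: the difference stays at -5.4 kcal/mol, the same to the tenth.

Within the class (319 counted pairs from 277 reactions), by size, reaction energies shift by 2.9 kcal/mol in the median and differences change by 0.3 kcal/mol; eight in ten differences change by no more than 0.7 kcal/mol; ranking is possible at M06-2X/def2-TZVP for 234 pairs: at ωB97M-V/def2-TZVP the ranking comes out the same in 206, opposite in none, too close to call in 28; the pairs counted for the class include this pair.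

Looking ahead to the next pair of this class, the difference at ωB97M-V/def2-TZVP can be put equal to the one at M06-2X/def2-TZVP, a rule that is off by 0.7 kcal/mol or less eight times out of ten; the lower member stays the lower in 206 of 234 pairs that can be ranked; one reaction energy alone shifts by 2.9 kcal/mol in the median, at least double the 0.3 kcal/mol of a difference; the 0.7 kcal/mol reflects how the differences scatter, not how accurate either level is.

The rule holds exactly here: the difference is the same to the tenth at both settings; and the hydroxymethyl member keeps the lower reaction energy from M06-2X/def2-TZVP to ωB97M-V/def2-TZVP.

How often such an estimate holds was counted on some computed cases of the class; for further cases it may hold less often.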